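The substrate `CC/[CH:8]=[CH:4]/[O:7][CH2:5]/[CH:2]=[CH:3]/C` is an ether with one carbon-carbon double bond on each side of O7. An ethyl group sits on C8, which is doubly bonded to C4, and C4 carries O7 directly. On the other side of the oxygen stands the methylene carbon C5, then C2, which is doubly bonded to C3, and C3 bears a methyl group. Both double bonds are drawn trans. Each substituent stands on a terminus of the six-atom chain C8, C4, O7, C5, C2, C3, and joining these termini closes a ring of six atoms at the transition state. C8-C3 forms and O7-C5 breaks. C4-O7 rises to a double bond and C5-C2 rises to a double bond, while C8-C4 drops to a single bond and C2-C3 drops to a single bond. The labelled reaction is `CC/[CH:8]=[CH:4]/[O:7][CH2:5]/[CH:2]=[CH:3]/C>>CC[C@@H:8]([C@@H:3](C)[CH:2]=[CH2:5])[CH:4]=[O:7]`. Both C8 and C3 become stereocentres.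

Both paths change the same bonds and go by the shape of that ring: the boat path leads to `[CH2:5]=[CH:2][C@H:3](C)[C@@H:8]([CH:4]=[O:7])CC`, the chair path to `[CH2:5]=[CH:2][C@@H:3](C)[C@@H:8]([CH:4]=[O:7])CC`. These two products differ in the relative configuration at C8 and C3.

From the structures one would expect the ethyl and methyl groups both to sit pseudoequatorial in the chair, with the partial bonds at C8-C3 and O7-C5 staggered. The forecaster reasoned that these two bond regions would eclipse in the boat, and that the overlap of the two pi systems would be poorer there. The forecaster judged that no ring constraint or heteroatom would favour the boat. The forecaster expected that the chair transition state would lie below the boat, by a gap of the size usual for simply substituted open-chain cases.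

Unless something else is named, an energy here is an electronic energy at ωB97M-V/def2-TZVP on geometries from B3LYP-D3(BJ)/def2-SVP in the gas phase, and a barrier is counted from the reactant at its lowest located minimum. On the order of the two barriers: the blind forecast that the chair path would have the lower barrier holds: the barrier in electronic energy above the reactant at its lowest located minimum at ωB97M-V/def2-TZVP//B3LYP-D3(BJ)/def2-SVP in the gas phase on the boat path, 37.0 kcal/mol, is higher than that on the chair path, 32.4 kcal/mol. The blind forecast of 5.0 kcal/mol for the gap by which the chair path would lie below the other, both barriers taken in electronic energy above the reactant at its lowest located minimum at ωB97M-V/def2-TZVP//B3LYP-D3(BJ)/def2-SVP in the gas phase, came out 0.4 kcal/mol too large, which counts as a hit.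

For the fork in the ring shape, the chair path is favoured over the boat path, of the paths computed: the barrier in electronic energy above the reactant at its lowest located minimum at ωB97M-V/def2-TZVP//B3LYP-D3(BJ)/def2-SVP in the gas phase of the chair path lies 4.6 kcal/mol below that of the boat path. Each path ends at its own product, and for these two products the reaction energy in electronic energy between the separate, relaxed molecules of the two sides at ωB97M-V/def2-TZVP//B3LYP-D3(BJ)/def2-SVP in the gas phase on the boat path, -15.0 kcal/mol, and that on the chair path, -14.8 kcal/mol, are about the same.

What remains is the structure of each transition state, traced through the bonds that change. Bond orders are Wiberg bond orders in the IAO basis, at B3LYP-D3(BJ)/def2-SVP. On the position along the path, the transition state is central in both paths. The breaking bond and the forming bond are the two to compare on each path. In the boat, O7-C5 has covered 65% of the way to its product bond order at the boat transition state, and at the boat transition state, C8-C3 is less advanced than O7-C5. In the chair, O7-C5 has covered 60% of the way to its product bond order at the chair transition state, and at the chair transition state, C8-C3 is less advanced than O7-C5. Across the two paths, the two paths are about the same in the mean share of their change in bond order that the two forming and breaking bonds have made and the share of its change in bond order that C8-C3 has made, all at the transition state. Where the two ring shapes part is the synchronicity: the synchronicity at the chair transition state, 0.69, is larger than that at the boat transition state, 0.62. A second pair of barriers stands beside the first: the barrier in electronic energy above the reactant at its lowest located minimum at B3LYP-D3(BJ)/def2-SVP in the gas phase on the boat path, 30.2 kcal/mol, is higher than that on the chair path, 26.9 kcal/mol.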